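Which bonds have to be made and broken in `CC(=O)N(C)[C@@H:6](C)[C:1](=O)[N:8]=[N+:5]=[N-:3]>>CC(=O)N(C)[C@@H:6](C)[N:8]=[C:1]=O.[N:5]#[N:3]`? C6-N8 forms, C6-C1 breaks and N8-N5 breaks: one new bond and two lost, all in the same step.

What does each atom carry as drawn? C1 is the carbonyl carbon of an acyl azide, bonded to its oxygen, to C6 and to N8. N8, N5 and N3 form the azide chain, with a formal positive charge on N5 and a formal negative charge on N3. C6 carries a hydrogen, a methyl group and an amide nitrogen, which in turn holds a methyl group and an acetyl group.

Where does each fragment end up? On the right, N5 and N3 have left as a nitrogen molecule, `N#N`. The rest is the isocyanate `CC(=O)N(C)[C@@H:6](C)[N:8]=[C:1]=O`, in which N8 stands between C6 and C1 and C1 keeps its oxygen.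

How do the neighbours of each atom change? N8 starts with C1 and N5 as neighbours and ends with C1 and C6. C1 starts with three neighbours, its oxygen, C6 and N8, and ends with two, its oxygen and N8. C6 keeps four neighbours throughout, one of them exchanged: N8 takes the place of C1 on this stereocentre.

What happens to the bonds that survive? C1-N8 rises to a double bond, and N5-N3 rises to a triple bond. The amide group and the methyl group on C6 are the same on both sides.

How high is the saddle point that joins the acyl azide to these products? Each number in a solvent rests on single points at the gas-phase geometries, in electronic energy at B3LYP-D3(BJ)/def2-SVP, and is set against the gas phase; the barrier is counted from the minimum at the reactant end of the path; up to 0.5 kcal/mol counts as about the same. The calculation gives the step a barrier of 32.0 kcal/mol in the gas phase.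

For acetonitrile, the conductor-like model raises the barrier by 0.2 kcal/mol; SMD raises it by 0.9 kcal/mol: the first counts as about the same as in the gas phase. For toluene, the conductor-like model raises the barrier by 0.1 kcal/mol; SMD raises it by 0.5 kcal/mol: both count as about the same as in the gas phase. Between the two solvents in the conductor-like model the barrier differs by 0.1 kcal/mol, which counts as about the same.

Charges are IAO charges. The labelled atoms are C1, C6, N8, N5 and N3 as drawn: C6-N8 forms, C6-C1 and N8-N5 break, C1-N8 rises to a double bond and N5-N3 rises to a triple bond. Signs aside, the labelled atoms bear 0.37 e less charge at the transition state than at the reactant end of the path. Take 100 steps computed alike whose labelled atoms bear over 0.10 e less charge, signs aside, at the transition state: acetonitrile in the conductor-like model lowers the barrier in 31 of them, leaves it about the same in 36 and raises it in 33; this step is among the 36 with about the same barrier; in SMD acetonitrile raises this step's barrier.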